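Faced with `c1cc(/[N:7]=[CH:11]/[C@H]2O[C@@]2(C)CCC=C(C)C)ccc1F.[C:3]1([N:4]2CCC[C@H]2[C:6]([OH:8])=O)=[CH:1]CCCC1>>C(CC=C(C)C)[C@@]1(C)[C@H](O1)[C@H:11]([NH:7]c1ccc(F)cc1)[C@H:1]1/[C:3](CCCC1)=[N+:4]1\CCC[C@H]1[C:6](=O)[O-:8]`, the forecaster thought of a compact cyclic arrangement. In kind, the step is an addition of a proline enamine to an imine. The forecaster pictured C1 attacking C11 and the acid of the catalyst delivering H8 from O8 to N7.

The drawing itself settles a few things. C11-C1 forms, N7-H8 forms and H8-O8 breaks. C3-C1 turns into a single bond, N4-C3 rises to a double bond and C11-N7 falls to a single bond. The product carries a positive charge on N4 and a negative charge on O8. What has to be known beyond the drawing? What is the barrier, how long is C11-C1 at the saddle point, and how long is H8-O8 there?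

The forecaster reasoned that lone-pair donation from N4 through C3 would make C1 strongly nucleophilic. It judged that protonation of the imine was what would really make C11 electrophilic. The forecaster therefore expected the proton to be advanced at the transition state, with H8 roughly shared and H8-O8 clearly stretched.

For C11-C1 the forecaster argued that charge separation would be costly in the gas phase. It reasoned that a product bearing both charges would need substantial bond formation to gain stabilization, so the forming bond should be fairly short.

On the energy, the forecaster reasoned that the trisubstituted enamine and the branched epoxide substituent would add some cost. It expected activation by the internal acid to be efficient all the same.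

Each of these claims needs a number behind it. OrbMol v2 (a neural network potential) gave geometries and energies. The zero is the two partners' complex, in gas-phase electronic energy.

How high is the climb? The calculation yields a barrier of 16.0 kcal/mol. The blind guess of 11.0 kcal/mol for the barrier ended up 5.0 kcal/mol too low. And what separates the two sides of the step? Here the answer is a reaction energy that comes to -7.3 kcal/mol from start to end of the path. The barrier starts from one conformer and arrangement of the partners, and a lower one may exist.

How long is the forming bond? The optimised structures have a C11-C1 length of 1.57 Å at the end of the path and C11-C1 at 2.39 Å at the saddle. Concerning that distance, the forecast of 2.05 Å for C11-C1 ended up 0.34 Å too short.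

A length alone leaves open how much of each bond is present, so the bond orders need checking too. GFN2-xTB supplied the Wiberg bond orders. How far have C11-C1 and the bonds beside it come? The saddle point shows a C11-C1 bond order of 0.25 in the transition state, with a C3-C1 bond order of 1.45 and an N4-C3 bond order of 1.30. On the imine side and the acid side it has a C11-N7 bond order of 1.44 and an O8-C6 bond order of 1.42.

That leaves the proton, the remaining question. Around H8 the same structure has an N7-H8 bond order of 0.77 and an H8-O8 bond order of 0.12. For the nitrogen side the calculation finds an N7-H8 distance of 1.07 Å at the saddle point and N7-H8 at 1.02 Å at the path's product end. For the oxygen side it has H8-O8 of length 1.00 Å at the path's reactant end and H8-O8 at 1.58 Å in the transition state. The forecast of 1.30 Å for H8-O8 lay 0.28 Å too short. The potential approximates ωB97M-V with def2-TZVPD. A fit to DFT on similar steps lowered the energy of the saddle point by three tenths of a kcal/mol. Zero-point energy is left out of the electronic energies, while a hydrogen moves in this step.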